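`C=C/[CH:7]=[CH:4]\[CH:2]=[CH:8]/[CH2:1]C1CCC1`

Exam question: what does exchanging the cyclobutyl group on C1 for a 2-chlorophenyl group do to the barrier of this hydrogen shift, and what does the transition state look like in each case?

Both reactions move one hydrogen along the same open carbon chain, and the reacting atoms carry the same labels in both. The cyclobutyl member is drawn as `C=C/[CH:7]=[CH:4]\[CH:2]=[CH:8]/[CH2:1]C1CCC1>>C=C[CH2:7]/[CH:4]=[CH:2]\[CH:8]=[CH:1]\C1CCC1`, and the 2-chlorophenyl member as `C=C/[CH:7]=[CH:4]\[CH:2]=[CH:8]/[CH2:1]c1ccccc1Cl>>C=C[CH2:7]/[CH:4]=[CH:2]\[CH:8]=[CH:1]\c1ccccc1Cl`. In each, H1 leaves C1 and arrives at C7: H1-C7 forms and H1-C1 breaks. Along the chain, C1-C8 rises to a double bond, C2-C4 rises to a double bond, C8-C2 drops to a single bond and C4-C7 drops to a single bond.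

One thing differs, the group on C1. The cyclobutyl group is a four-membered carbon ring; the 2-chlorophenyl group is a six-membered ring with a chlorine beside the point of attachment. C1 gives up H1, so the change sits directly on an atom that loses a bond, while C8, C2 and C4 separate it from C7. What happens to the barrier? What happens at each of the two bonds to H1, and where does each reaction end?

What follows is electronic energy at ωB97M-V/def2-TZVP on geometries from B3LYP-D3(BJ)/def2-SVP in the gas phase, with each barrier counted from the reactant at its lowest located minimum, wherever nothing else is named. In the calculation, from the cyclobutyl member to the 2-chlorophenyl member the barrier in electronic energy above the reactant at its lowest located minimum at ωB97M-V/def2-TZVP//B3LYP-D3(BJ)/def2-SVP in the gas phase goes down by 2.3 kcal/mol, from 41.9 kcal/mol to 39.6 kcal/mol.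

Now the transition states, bond by bond. By bond order is meant the Wiberg bond order in the IAO basis, by charge the IAO charge, at B3LYP-D3(BJ)/def2-SVP. The group stands on C1, and the bond to ask about is H1-C1: how far has it changed at the saddle point? At the other end of the shift stands H1-C7: how far has it come? And what charges do H1, C1 and C7 carry there? For these quantities, the calculation finds that the two members are about the same in the share of its change in bond order that H1-C7 has made, the share of its change in bond order that H1-C1 has made, the charge on H1, the charge on C1 and the charge on C7, all at the transition state. Along the path, the transition state is central in both members.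

Where does each step end? For the two products, the reaction energy in electronic energy between the reactant and the product, each at its lowest located minimum at ωB97M-V/def2-TZVP//B3LYP-D3(BJ)/def2-SVP in the gas phase for the cyclobutyl member, 2.6 kcal/mol, and that for the 2-chlorophenyl member, 1.9 kcal/mol, are about the same.

For a second pair of barriers, the barrier in electronic energy above the reactant at its lowest located minimum at B3LYP-D3(BJ)/def2-SVP in the gas phase for the cyclobutyl member, 39.7 kcal/mol, is higher than that for the 2-chlorophenyl member, 36.3 kcal/mol.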